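`C[B:2](C)[C@H:9]1[CH:8]=[CH:7][CH:5]=[C:6]1c1ccc(F)cc1`

One position varies here, C6, and eleven groups are tried on it: 4-fluorophenyl, methoxymethyl, cyclopropyl, 3-chlorophenyl, fluoro, isopropyl, pentafluorophenyl, trifluoromethyl, 4-cyanophenyl, dimethoxymethyl and 4-pyridyl.

What do all eleven share? The 4-fluorophenyl member can stand for the rest: `C[B:2](C)[C@H:9]1[CH:8]=[CH:7][CH:5]=[C:6]1c1ccc(F)cc1>>C[B:2](C)[C@@H:8]1[CH:9]=[C:6](c2ccc(F)cc2)[CH:5]=[CH:7]1`. A five-membered carbon ring carries two double bonds, C8-C7 and C5-C6, and its remaining ring atom, C9, bears the boron atom B2 with its two methyl groups. The boron passes to the neighbouring ring carbon: B2-C8 forms and B2-C9 breaks. Around the ring, C9-C6 rises to a double bond and C7-C5 rises to a double bond, while C8-C7 drops to a single bond and C5-C6 drops to a single bond. The labels on these atoms are the same in every member.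

Where does the varied group sit relative to all this? C6 is bonded to C9, the carbon that gives up the boron. C9 separates C6 from C8, the carbon that takes the boron up. In the reactant the group stands on one end of the C5-C6 double bond, and in the product on one end of the C9-C6 double bond.

How do the groups sort as drawn? Four members have a phenyl ring on C6, with fluorine, chlorine or a cyano group on that ring: 4-fluorophenyl, 3-chlorophenyl, pentafluorophenyl and 4-cyanophenyl. The 4-pyridyl member, `C[B:2](C)[C@H:9]1[CH:8]=[CH:7][CH:5]=[C:6]1c1ccncc1`, has a ring of the same size with a nitrogen atom opposite the link to C6. Five members join C6 to a saturated carbon: cyclopropyl, isopropyl, trifluoromethyl, as in `C[B:2](C)[C@@H:9]1[CH:8]=[CH:7][CH:5]=[C:6]1C(F)(F)F`, and the two groups with ether oxygens, methoxymethyl and dimethoxymethyl. The fluoro member, `C[B:2](C)[C@H:9]1[CH:8]=[CH:7][CH:5]=[C:6]1F`, stands alone, with a halogen bonded directly to C6.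

How high is the climb for the boron on its way from C9 to C8? Energies enter at this point, and the level is ωB97M-V/def2-TZVP//B3LYP-D3(BJ)/def2-SVP in the gas phase and the energies are given in electronic energy, unless something else is named; a barrier is counted from the reactant at its lowest located minimum. Put a phenyl ring beside an ether group, and the calculation finds that the barrier in electronic energy above the reactant at its lowest located minimum at ωB97M-V/def2-TZVP//B3LYP-D3(BJ)/def2-SVP in the gas phase for the methoxymethyl member, 5.2 kcal/mol, is higher than that for the 4-fluorophenyl member, 3.6 kcal/mol. The directly bonded halogen and the branched group make the next pair: the barrier in electronic energy above the reactant at its lowest located minimum at ωB97M-V/def2-TZVP//B3LYP-D3(BJ)/def2-SVP in the gas phase for the fluoro member, 3.1 kcal/mol, and that for the isopropyl member, 3.1 kcal/mol, are about the same. The two groups with several fluorines form a third pair, where the barrier in electronic energy above the reactant at its lowest located minimum at ωB97M-V/def2-TZVP//B3LYP-D3(BJ)/def2-SVP in the gas phase for the pentafluorophenyl member, 4.9 kcal/mol, and that for the trifluoromethyl member, 5.5 kcal/mol, are about the same. A fourth pair brings the cyano ring and the group with two ether oxygens: the barrier in electronic energy above the reactant at its lowest located minimum at ωB97M-V/def2-TZVP//B3LYP-D3(BJ)/def2-SVP in the gas phase for the 4-cyanophenyl member, 4.1 kcal/mol, and that for the dimethoxymethyl member, 5.1 kcal/mol, are about the same. Three members remain. The three-membered ring on C6 comes out with a barrier for the cyclopropyl member of 3.0 kcal/mol in electronic energy above the reactant at its lowest located minimum at ωB97M-V/def2-TZVP//B3LYP-D3(BJ)/def2-SVP in the gas phase. The chlorine-bearing ring has a barrier for the 3-chlorophenyl member of 4.0 kcal/mol in electronic energy above the reactant at its lowest located minimum at ωB97M-V/def2-TZVP//B3LYP-D3(BJ)/def2-SVP in the gas phase. The nitrogen-bearing ring has a barrier for the 4-pyridyl member of 4.2 kcal/mol in electronic energy above the reactant at its lowest located minimum at ωB97M-V/def2-TZVP//B3LYP-D3(BJ)/def2-SVP in the gas phase. Over all the groups, the computed values span a range of 2.5 kcal/mol between the lowest and the highest value of the barrier in electronic energy above the reactant at its lowest located minimum at ωB97M-V/def2-TZVP//B3LYP-D3(BJ)/def2-SVP in the gas phase in the series.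

What does the saddle point look like? A note on terms comes in here: the bond orders are of Wiberg's kind, in the IAO basis and the charges are IAO charges, at B3LYP-D3(BJ)/def2-SVP. Where on the path between reactant and product does the saddle point lie? The transition state is central in all eleven members.

How do the two boron-carbon distances compare there? Start with the halogen on the ring: B2-C8 at the transition state of the fluoro member, 1.79 Å, and B2-C9, 1.76 Å, are about the same. The single ether group gives a second case, where B2-C8 at the transition state of the methoxymethyl member, 1.77 Å, and B2-C9, 1.79 Å, are about the same. Among the other groups joined through a saturated carbon, B2-C8 at the transition state of the cyclopropyl member, 1.75 Å, is shorter than B2-C9, 1.79 Å, and B2-C8 at the transition state of the trifluoromethyl member, 1.79 Å, is shorter than B2-C9, 1.83 Å. Among the phenyl rings, B2-C9 at the transition state of the pentafluorophenyl member, 1.83 Å, is longer than B2-C8, 1.77 Å, and B2-C9 at the transition state of the 4-cyanophenyl member, 1.82 Å, is longer than B2-C8, 1.76 Å.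

What charge does the boron carry at the saddle point from group to group? The saturated carbons on C6 give a charge of 0.26 e on B2 at the transition state of the cyclopropyl member, a charge of 0.27 e on B2 at the transition state of the isopropyl member and a charge of 0.28 e on B2 at the transition state of the methoxymethyl member. The same family goes on with a charge of 0.28 e on B2 at the transition state of the dimethoxymethyl member and a charge of 0.31 e on B2 at the transition state of the trifluoromethyl member. The phenyl rings show a charge of 0.27 e on B2 at the transition state of the 4-fluorophenyl member, a charge of 0.28 e on B2 at the transition state of the 3-chlorophenyl member and a charge of 0.28 e on B2 at the transition state of the 4-cyanophenyl member, and the optimised structure with five fluorines has a charge of 0.29 e on B2 at the transition state of the pentafluorophenyl member. The nitrogen-bearing ring and the directly bonded halogen show a charge of 0.28 e on B2 at the transition state of the 4-pyridyl member and a charge of 0.27 e on B2 at the transition state of the fluoro member.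

How do the two sides of the shift compare in energy? The product and reactant differ only in where the group stands relative to the boron, and each member has its own value. The branched group and the three-membered ring have a reaction energy for the isopropyl member of -0.1 kcal/mol in electronic energy between the separate, relaxed molecules of the two sides at ωB97M-V/def2-TZVP//B3LYP-D3(BJ)/def2-SVP in the gas phase and a reaction energy for the cyclopropyl member of 0.7 kcal/mol in electronic energy between the separate, relaxed molecules of the two sides at ωB97M-V/def2-TZVP//B3LYP-D3(BJ)/def2-SVP in the gas phase. The group with three fluorines and the single ether group come with a reaction energy for the trifluoromethyl member of 1.2 kcal/mol in electronic energy between the separate, relaxed molecules of the two sides at ωB97M-V/def2-TZVP//B3LYP-D3(BJ)/def2-SVP in the gas phase and a reaction energy for the methoxymethyl member of 2.2 kcal/mol in electronic energy between the separate, relaxed molecules of the two sides at ωB97M-V/def2-TZVP//B3LYP-D3(BJ)/def2-SVP in the gas phase. The group with two ether oxygens has a reaction energy for the dimethoxymethyl member of 2.6 kcal/mol in electronic energy between the separate, relaxed molecules of the two sides at ωB97M-V/def2-TZVP//B3LYP-D3(BJ)/def2-SVP in the gas phase. For the directly bonded halogen, the calculation has a reaction energy for the fluoro member of -0.1 kcal/mol in electronic energy between the separate, relaxed molecules of the two sides at ωB97M-V/def2-TZVP//B3LYP-D3(BJ)/def2-SVP in the gas phase. Two of the phenyl rings bring a reaction energy for the 4-fluorophenyl member of 1.4 kcal/mol in electronic energy between the separate, relaxed molecules of the two sides at ωB97M-V/def2-TZVP//B3LYP-D3(BJ)/def2-SVP in the gas phase and a reaction energy for the 3-chlorophenyl member of 1.7 kcal/mol in electronic energy between the separate, relaxed molecules of the two sides at ωB97M-V/def2-TZVP//B3LYP-D3(BJ)/def2-SVP in the gas phase. The other two bring a reaction energy for the 4-cyanophenyl member of 1.7 kcal/mol in electronic energy between the separate, relaxed molecules of the two sides at ωB97M-V/def2-TZVP//B3LYP-D3(BJ)/def2-SVP in the gas phase and a reaction energy for the pentafluorophenyl member of 2.2 kcal/mol in electronic energy between the separate, relaxed molecules of the two sides at ωB97M-V/def2-TZVP//B3LYP-D3(BJ)/def2-SVP in the gas phase. The nitrogen-bearing ring has a reaction energy for the 4-pyridyl member of 1.8 kcal/mol in electronic energy between the separate, relaxed molecules of the two sides at ωB97M-V/def2-TZVP//B3LYP-D3(BJ)/def2-SVP in the gas phase.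

Does the reaction energy go along with the barrier here?

Among the eleven members, in every pair that differs in both, the lower barrier in electronic energy above the reactant at its lowest located minimum at ωB97M-V/def2-TZVP//B3LYP-D3(BJ)/def2-SVP in the gas phase goes with the lower reaction energy between the separate, relaxed molecules of the two sides; in eleven further pairs the barrier differs though the reaction energy does not.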